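How far have the new bonds come at the saddle point of this step, and does the step stand with the others of its kind?

Take the reaction as drawn, from left to right: `O=[C:5]=[CH:2]F.C[C:1]1=[CH:8]C1>>C[C@:1]12C[C@H:8]1[C@H:2](F)[C:5]2=O`.

The step drawn here, read from left to right, is a [2+2] cycloaddition of a ketene with an alkene to a cyclobutanone.

Now read off the groups at the reacting atoms. In the ketene, C5 carries the oxygen through a double bond and is doubly bonded to C2 on its other side, and these two atoms are its only neighbours. C2 carries a fluorine atom and a hydrogen atom, so this partner is fluoroketene. In the alkene, C1 bears a methyl group and C8 bears a hydrogen atom. Each of these two carbons is also bonded to one unlabelled methylene carbon, which takes part in none of the bond changes. That methylene closes a ring of three carbons around the double bond, so this partner is a methylcyclopropene.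

Both partners therefore have two different ends. The ketene offers C5 with its oxygen and C2 with its fluorine; the alkene offers C1 with its methyl group and C8 with its hydrogen. The product shows how they pair up: the carbonyl carbon meets the methyl-bearing carbon, and the fluorine-bearing carbon meets the hydrogen-bearing carbon.

In terms of bonds, two bonds form, C2-C8 and C5-C1. C2-C5 drops to a single bond, and C1-C8 drops to a single bond. The carbon-oxygen double bond stands on C5 in the product just as it stands in the ketene. Counting neighbours makes the change easy to check. C5 ends with three: the oxygen, C2 and C1. C2 ends with four: the fluorine, the hydrogen, C5 and C8. C1 ends with four as well: the methyl group, the methylene, C8 and C5. C8 ends with four too: its hydrogen, the methylene, C1 and C2.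

In the product, the carbons C1, C8, C2 and C5 make up a ring of four, the cyclobutanone. The methylene still bridges C1 and C8. The ring of three remains and shares the C1-C8 bond with the new ring. The product is drawn with a defined configuration at C1, C8 and C2.

Counted from the complex of the two partners, the energies are electronic, at B3LYP-D3(BJ)/def2-SVP in the gas phase; how far a bond has come is measured by the share made of its change in Wiberg bond order from end to end of the path. The barrier comes to 9.5 kcal/mol, the reaction energy to -58.4 kcal/mol. The saddle point has C2-C8 at 2.78 Å (bond order 0.14) and C5-C1 at 1.80 Å (bond order 0.51). The 53 steps of its class, computed alike, have a median of 41% for how far the two forming bonds have come at the saddle point, and eight of ten lie between 26% and 49%; here it is 32% on the mean: this step lies inside that span. Halved at the median of their reaction energies, -28.4 kcal/mol, these steps show a median of 30% at the saddle points of the more downhill half and of 47% in the other half: in this class the bonds have come less far at the saddle points of the more downhill steps; this step is of the more downhill half. Its class beside two others computed alike, in the order of their median reaction energies; each gives that median and the median of how far the bonds have come at the saddle points: 123 steps of the kind a 1,3-dipolar cycloaddition of an azomethine ylide to an alkyne: -67.2 kcal/mol, 21%; this step's own class, 53 steps: -28.4 kcal/mol, 41%; 158 steps of the kind a loss of carbon monoxide from a furan-2,3-dione to an alpha-oxoketene: +18.8 kcal/mol, 69%. Over the steps of this step's class the bond in C2-C8's place is the further along at the saddle point in 0 of every 100, the one in C5-C1's place in 100; in 0 the two are level or no call can be made; in this step C5-C1 is the further along.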